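In `C[C:1](Cl)=[C:3]=O.C1C[CH:2]=[CH:8]O1>>C[C@@:1]1(Cl)[C:3](=O)[C@H:2]2CCO[C@@H:8]12` the ketene `C[C:1](Cl)=[C:3]=O` meets the cyclic enol ether `[CH:2]1=[CH:8]OCC1`. The bond C1-C8 forms and the bond C3-C2 forms, and a four-membered ring closes onto the five-membered ring of the enol ether. C1 is the outer carbon of the ketene and carries a methyl group and a chlorine atom. C3 is the carbonyl carbon. C8 is the alkene carbon joined to the ring oxygen, and C2 is its neighbour. In the second reaction, `C[C:1](C)=[C:3]=O.C1C[CH:2]=[CH:8]O1>>C[C:1]1(C)[C:3](=O)[C@@H:2]2CCO[C@H:8]12`, the chlorine atom on C1 is replaced by a second methyl group, and nothing else is altered. The varied group thus sits directly on an atom that receives a new bond, and next to the other reacting carbon of the ketene.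

The forecaster reasoned that attack of the enol ether carbon on the central ketene carbon would be the decisive event. It reasoned that a chlorine atom would pull electron density away and make the ketene the better electrophile, while a second methyl group would do the opposite. The forecaster thought that chlorine would also take up less room than methyl and would help carry negative charge developing on the ketene part. The chloro member was therefore expected to have the lower barrier, with a clear gap between the two.

As a convention, what follows is electronic energy at ωB97M-V/def2-TZVP on geometries from B3LYP-D3(BJ)/def2-SVP in the gas phase wherever nothing else is named, with each barrier counted from the separated molecules. On the order of the two members, the blind forecast that the chloro member would have the lower barrier holds: the barrier in electronic energy above the separated molecules at ωB97M-V/def2-TZVP//B3LYP-D3(BJ)/def2-SVP in the gas phase for the methyl member, 13.3 kcal/mol, is higher than that for the chloro member, 4.5 kcal/mol. In the calculation the barrier in electronic energy above the separated molecules at ωB97M-V/def2-TZVP//B3LYP-D3(BJ)/def2-SVP in the gas phase of the chloro member lies 8.8 kcal/mol below that of the methyl member. The blind forecast of 4.0 kcal/mol for the gap by which the chloro member would lie below the other, both barriers taken in electronic energy above the separated molecules at ωB97M-V/def2-TZVP//B3LYP-D3(BJ)/def2-SVP in the gas phase, came out 4.8 kcal/mol too small.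

The two saddle points come next, and by bond order is meant the Wiberg bond order in the IAO basis, at B3LYP-D3(BJ)/def2-SVP. The varied group stands on C1. For the bond that this atom makes, C1-C8 at the transition state of the chloro member, 3.02 Å, is longer than that bond at the transition state of the methyl member, 2.93 Å. For the bond at the neighbouring carbonyl carbon, C3-C2 at the transition state of the methyl member, 1.88 Å, is shorter than that bond at the transition state of the chloro member, 1.99 Å. Within each member, at the transition state of the chloro member, C1-C8 is less advanced than C3-C2, and at the transition state of the methyl member, C3-C2 is further along than C1-C8. As to how evenly the two bonds change, the synchronicity at the transition state of the methyl member, 0.29, is larger than that at the transition state of the chloro member, 0.19. Averaged over both bonds, the mean share of their change in bond order that the two forming bonds have made at the transition state of the methyl member, 30%, is larger than that at the transition state of the chloro member, 24%, and the transition state is early in both members. At the end of the step, the reaction energy in electronic energy between the separate, relaxed molecules of the two sides at ωB97M-V/def2-TZVP//B3LYP-D3(BJ)/def2-SVP in the gas phase for the methyl member, -30.4 kcal/mol, is higher than that for the chloro member, -36.7 kcal/mol. And the C1-C8 distance at the transition state?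

In this pair the lower barrier in electronic energy above the separated molecules at ωB97M-V/def2-TZVP//B3LYP-D3(BJ)/def2-SVP in the gas phase goes with the longer C1-C8 distance at the transition state.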